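`C[Si](C)(C)[C@H:7]([CH2:9][CH:1]=[CH2:3])[CH:5]=[CH2:8]>>C[Si](C)(C)/[CH:7]=[CH:5]\[CH2:8][CH2:3][CH:1]=[CH2:9]`

`CC(C)[C@@H:7]([CH2:9][CH:1]=[CH2:3])[CH:5]=[CH2:8]>>CC(C)/[CH:7]=[CH:5]\[CH2:8][CH2:3][CH:1]=[CH2:9]`

Taken from left to right as drawn, the one reaction is a Cope rearrangement and so is the other.

The group on C7 is the one change from one member to the other: a trimethylsilyl group in the trimethylsilyl member, an isopropyl group in the isopropyl member. On the left-hand side of each reaction stands an open-chain diene, in which C7 carries that group, a hydrogen, the vinyl unit of C5 and C8, and the allyl unit that runs from C9 through C1 to C3. On the right-hand side stands an isomeric open-chain diene, whose chain runs from C9 through C1, C3, C8 and C5 to C7. The right-hand side has a new single bond, C3-C8, which forms, and the left-hand side's C9-C7 breaks. C1-C9 rises to a double bond, as does C7-C5, and C3-C1 and C5-C8 each drop to a single bond. On the left-hand side the group sits directly on C7, an atom whose bond to C9 breaks. On the right-hand side it sits on C7 as well, now a doubly bonded carbon at the end of the chain, with C5 between C7 and C8, the nearer atom of the new bond.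

Lower means more negative or less positive, and a lower member is named only where the two differ by more than 1.0 kcal/mol; what is compared throughout is the electronic reaction energy in the gas phase; the four numbers rest on the structures optimised at B3LYP-D3(BJ)/def2-SVP; either member's reaction energy is a difference between the reactant and the product, each at its lowest located minimum: right-hand side less left-hand side.

The trimethylsilyl member's reaction energy at B3LYP-D3(BJ)/def2-SVP amounts to -1.1 kcal/mol, the isopropyl member's to -2.3 kcal/mol: a difference of 1.2 kcal/mol, and the isopropyl member lies lower.

The reaction energies at B3LYP-D3(BJ)/def2-TZVP are -0.8 kcal/mol (the trimethylsilyl member) and -2.3 kcal/mol (the isopropyl member); the two differ by 1.5 kcal/mol, with the isopropyl member the lower.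

On paper, the isopropyl member's reaction forwards and the trimethylsilyl member's backwards add up to an exchange, whose energy is the isopropyl member's reaction energy less the trimethylsilyl member's.

From B3LYP-D3(BJ)/def2-SVP to B3LYP-D3(BJ)/def2-TZVP, +0.3 kcal/mol is the shift of the trimethylsilyl member's reaction energy and 0.0 kcal/mol that of the isopropyl member's; the difference between the two changes by 0.3 kcal/mol, from -1.2 kcal/mol to -1.5 kcal/mol.

Within the class (249 counted pairs from 192 reactions), one reaction energy shifts by 0.5 kcal/mol and a pair's difference by 0.5 kcal/mol (median sizes); in eight pairs out of ten the difference changes by 0.9 kcal/mol at most; for the 184 pairs that can be ranked at B3LYP-D3(BJ)/def2-SVP, the ranking at B3LYP-D3(BJ)/def2-TZVP is the same in 166, reversed in none and too close to call in 18; this pair was itself counted.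

On a further pair from this class, the difference at B3LYP-D3(BJ)/def2-SVP serves as the estimate at B3LYP-D3(BJ)/def2-TZVP, to within 0.9 kcal/mol eight times out of ten; the ranking is kept in 166 of 184 ranked pairs; for a single reaction energy the median shift, 0.5 kcal/mol, is not above the 0.5 kcal/mol by which a difference changes; whether either level is right in itself, these counts do not say.

In this pair the difference changes by 0.3 kcal/mol, within the rule's 0.9 kcal/mol; at B3LYP-D3(BJ)/def2-SVP as at B3LYP-D3(BJ)/def2-TZVP, the lower reaction energy belongs to the isopropyl member.

How often such an estimate holds was counted on some computed cases of the class; for further cases it may hold less often.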